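`[Cl:8][C:7][Cl:1].COC(=O)OC(C)(C)[C:6]#[CH:3]>>COC(=O)OC(C)(C)[C:6]1=[CH:3][C:7]1([Cl:8])[Cl:1]`

`[Cl:8][C:7][Cl:1].CC(C)([Si](C)(C)C)[C:6]#[CH:3]>>CC(C)([Si](C)(C)C)[C:6]1=[CH:3][C:7]1([Cl:8])[Cl:1]`

The two reactions shown share their class: either one, taken from left to right as drawn, is an addition of a singlet carbene to an alkyne (a cyclopropene forms).

Both reactions share one left-hand partner, the carbene whose carbon C7 bears Cl8 and Cl1. In both, the other left-hand partner is a terminal alkyne: C3 carries the hydrogen and is triply bonded to C6, and C6 is bonded to an unlabelled carbon that bears two methyl groups. Each right-hand side is a single molecule, in which C3, C6 and C7 make up a three-membered ring. That ring contains two bonds absent from the left-hand side, C7-C3 and C7-C6. C3-C6 is drawn as a triple bond on the left and as a double bond on the right. No drawn bond is gone altogether. The one group that is changed stands on the unlabelled carbon: the methoxycarbonyloxy member has the methoxycarbonyloxy group there, attached through oxygen, and the trimethylsilyl member has the trimethylsilyl group there, attached through silicon. On both sides of both reactions, the unlabelled carbon lies between this group and C6, so the group stands on none of the atoms C3, C6 and C7 and is bonded to none of them.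

The four numbers rest on the structures optimised at B3LYP-D3(BJ)/def2-SVP; for both members the reaction energy is taken between the separate, relaxed molecules of the two sides, right-hand side less left-hand side; a difference of 1.0 kcal/mol or less is too close to call; above that, the lower reaction energy is the more negative or less positive one; only the level changes; the reaction energies stay electronic and in the gas phase.

The methoxycarbonyloxy member has a reaction energy of -75.6 kcal/mol at B3LYP-D3(BJ)/def2-SVP, the trimethylsilyl member one of -76.9 kcal/mol; the trimethylsilyl member's reaction energy is the lower of the two, by 1.3 kcal/mol.

The reaction energies at ωB97M-V/def2-TZVP are -69.2 kcal/mol (the methoxycarbonyloxy member) and -69.3 kcal/mol (the trimethylsilyl member); the two differ by 0.1 kcal/mol: too close to call.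

Run the trimethylsilyl member's reaction forwards and the methoxycarbonyloxy member's backwards, on paper: the energy of that exchange is the trimethylsilyl member's reaction energy less the methoxycarbonyloxy member's.

Putting ωB97M-V/def2-TZVP in place of B3LYP-D3(BJ)/def2-SVP shifts the methoxycarbonyloxy member's reaction energy by +6.4 kcal/mol and the trimethylsilyl member's by +7.6 kcal/mol: the difference goes from -1.3 kcal/mol to -0.1 kcal/mol, a change of 1.2 kcal/mol.

Within the class (249 counted pairs from 147 reactions), the median shift of a reaction energy is 6.3 kcal/mol in size, the median change of a difference 0.3 kcal/mol; eight in ten differences change by 0.8 kcal/mol or less; ranking is possible at B3LYP-D3(BJ)/def2-SVP for 101 pairs: at ωB97M-V/def2-TZVP the ranking comes out the same in 72, opposite in none, too close to call in 29; this pair was itself counted for the class.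

Looking ahead to the next pair of this class, carry the difference at B3LYP-D3(BJ)/def2-SVP over unchanged; eight times out of ten the difference at ωB97M-V/def2-TZVP lies within 0.8 kcal/mol of that; the ranking is kept in 72 of 101 ranked pairs; single reaction energies are shifted at least twice as much, 6.3 kcal/mol against 0.3 kcal/mol in the median; whether either level is right in itself, these counts do not say.

This pair: a change of 1.2 kcal/mol in the difference, outside the 0.8 kcal/mol that covers eight pairs in ten; and a ranking is possible at B3LYP-D3(BJ)/def2-SVP (the trimethylsilyl member lower) but not at ωB97M-V/def2-TZVP.

How often such an estimate holds was counted on some computed cases of the class; for further cases it may hold less often.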